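I begin at the reactant end of the path. I write the step out: `C[C@:9]12[C@H](C3CCC3)C[C@H:5]([CH:2]=[N:7]1)[N:6]=[N:1]2>>C[C:9]1=[N:7][CH:2]=[CH:5]C[C@H]1C1CCC1.[N:6]#[N:1]`.

The step drawn here, read from left to right, is a retro-Diels-Alder loss of dinitrogen from the bicyclic adduct of an azine and an alkene.

I read the left side atom by atom. C9 has four neighbours: the methyl carbon, N1, N7 and the ring carbon that bears the cyclobutyl group. C5 has four neighbours too: a hydrogen, N6, C2 and a methylene carbon. These two carbons are the bridgeheads. Three bridges join them, and each bridge has two atoms. One is N1 and N6, with a double bond between them. One is N7 and C2, also with a double bond. The third is the saturated pair, the methylene carbon and the carbon with the cyclobutyl group. Any two bridges make a six-membered ring with the bridgeheads. No atom carries a formal charge. That is the reactant settled.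

Now the right side. The nitrogen bridge is gone, and it stands alone as dinitrogen. So C9-N1 breaks, and N6-C5 breaks. N1-N6 rises to a triple bond. The ring that stays has six atoms: C9, N7, C2, C5, the methylene carbon and the carbon with the cyclobutyl group. In that ring C9-N7 rises to a double bond, C5-C2 rises to a double bond, and C2-N7 drops to a single bond. The methyl group stays on C9. That is the bookkeeping done.

Two questions are open. Where on the path does the transition state lie? And do the two breaking bonds change together, or one after the other?

I fix my conventions now. Barriers are counted from the minimum at the reactant end of the path; unless something else is named they are given in electronic energy, in the gas phase, at B3LYP-D3(BJ)/def2-SVP. Also, by bond order is meant the Wiberg bond order in the IAO basis.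

I watch the two breaking bonds, C9-N1 and N6-C5, and I stop on the climb to read them. At 25% of the stretch of the path in which the bonds change the electronic energy at B3LYP-D3(BJ)/def2-SVP in the gas phase is 7.2 kcal/mol above the minimum at the reactant end of the path, with C9-N1 at 1.80 Å (bond order 0.59), N6-C5 at 1.82 Å (0.59).

Now I place the saddle point. The transition state comes at 26% of the stretch of the path in which the bonds change. Judged by how far the bond changes have come, the transition state is early.

How high is it? The calculation gives a barrier of 7.0 kcal/mol in electronic energy above the minimum at the reactant end of the path at B3LYP-D3(BJ)/def2-SVP in the gas phase. Beside it stands a barrier of 10.4 kcal/mol in electronic energy above the minimum at the reactant end of the path at ωB97M-V/def2-TZVP//B3LYP-D3(BJ)/def2-SVP in the gas phase.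

Now I take the second question. Along the path N6-C5 and C9-N1 change together. I check each bond on its own. Where is each one midway through its change? C9-N1 is half changed at 34% of the stretch of the path in which the bonds change. N6-C5 is half changed at 33% of that stretch.

I go on past the saddle point and look at the same two bonds once more. How much of each is left at the far side of the stretch? At 97% of the stretch of the path in which the bonds change the electronic energy at B3LYP-D3(BJ)/def2-SVP in the gas phase is 21.8 kcal/mol below the minimum at the reactant end of the path, with C9-N1 at 2.43 Å (bond order 0.05), N6-C5 at 2.56 Å (0.05).

The point at 97% of that stretch is not the path's end: its energy stands 13.0 kcal/mol above the minimum at the product end of the path. For the whole step the calculation has a -34.8 kcal/mol reaction energy in electronic energy between the minima at the two ends of the path at B3LYP-D3(BJ)/def2-SVP in the gas phase.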